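The molecule `O=[N+]([O-])c1ccc([C:6]([O:8][CH2:5][CH:9]=[CH2:7])=[CH2:1])cc1` carries a 4-nitrophenyl group on C6, the carbon that also holds O8 and the methylene end C1. Read along the drawing, C1, C6, O8, C5, C9 and C7 make a chain of six atoms. The rearrangement is drawn as `O=[N+]([O-])c1ccc([C:6]([O:8][CH2:5][CH:9]=[CH2:7])=[CH2:1])cc1>>O=[N+]([O-])c1ccc([C:6](=[O:8])[CH2:1][CH2:7][CH:9]=[CH2:5])cc1`. C1-C7 forms and closes the chain, while O8-C5 breaks. No bond to C6 is made or broken as drawn, yet C6-O8 rises to a double bond and C1-C6 drops to a single bond. At the other end of the chain, C5-C9 rises to a double bond and C9-C7 drops to a single bond. The second member, `[CH2:7]=[CH:9][CH2:5][O:8][C:6](=[CH2:1])C(C)(C)C`, has a tert-butyl group in that place on C6, and the rest of the molecule is unchanged; its product is `[CH2:5]=[CH:9][CH2:7][CH2:1][C:6](=[O:8])C(C)(C)C`. The varied group therefore sits on an atom bonded to C1 and to O8, next to both atoms that carry a bond to be made or lost, and it takes no part in either bond.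

From the structures one would expect the group on C6 to act indirectly. The forecaster reasoned that the 4-nitrophenyl group would keep the reactant in a stabilizing conjugated arrangement. It reasoned that reaching the chair transition state would twist this conjugation partly out of register. The forecaster argued that the tert-butyl group could not conjugate and would press on C1 and on the allyloxy arm at O8 in the reactant. It expected part of that pressure to ease in the chair transition state as O8-C5 lengthened. The forecaster concluded that the tert-butyl member would have the lower barrier by a gap of a stated size.

Here the level is ωB97M-V/def2-TZVP//B3LYP-D3(BJ)/def2-SVP in the gas phase, energies are told in electronic energy and a barrier is measured from the reactant at its lowest located minimum, save where something else is named. The blind forecast that the tert-butyl member would have the lower barrier does not hold: the barrier in electronic energy above the reactant at its lowest located minimum at ωB97M-V/def2-TZVP//B3LYP-D3(BJ)/def2-SVP in the gas phase for the 4-nitrophenyl member, 29.4 kcal/mol, is lower than that for the tert-butyl member, 34.2 kcal/mol. As to the size of the gap, the blind forecast of 2.0 kcal/mol for the gap by which the tert-butyl member would lie below the other, both barriers taken in electronic energy above the reactant at its lowest located minimum at ωB97M-V/def2-TZVP//B3LYP-D3(BJ)/def2-SVP in the gas phase, came out 6.8 kcal/mol too large. In the calculation, the barrier in electronic energy above the reactant at its lowest located minimum at ωB97M-V/def2-TZVP//B3LYP-D3(BJ)/def2-SVP in the gas phase of the tert-butyl member lies 4.8 kcal/mol above that of the 4-nitrophenyl member.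

Bond orders are Wiberg bond orders in the IAO basis and charges are IAO charges, at B3LYP-D3(BJ)/def2-SVP. How far have C1-C7 and O8-C5 come at each transition state, and what charges sit on the reacting atoms? The two members are about the same in the share of its change in bond order that C1-C7 has made, the share of its change in bond order that O8-C5 has made, the charge on O8, the charge on C5 and the charge on C7, all at the transition state. Within the tert-butyl member, at the transition state of the tert-butyl member, C1-C7 is less advanced than O8-C5. Along the path, the transition state is central in both members. At C1, the atom beside the varied group, the charge on C1 at the transition state of the tert-butyl member, -0.33 e, is more negative than that at the transition state of the 4-nitrophenyl member, -0.30 e.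

What remains is where the step ends. For the two products, the reaction energy in electronic energy between the reactant and the product, each at its lowest located minimum at ωB97M-V/def2-TZVP//B3LYP-D3(BJ)/def2-SVP in the gas phase for the 4-nitrophenyl member, -19.7 kcal/mol, and that for the tert-butyl member, -20.3 kcal/mol, are about the same. For a second pair of barriers, the barrier in electronic energy above the reactant at its lowest located minimum at B3LYP-D3(BJ)/def2-SVP in the gas phase for the 4-nitrophenyl member, 24.2 kcal/mol, is lower than that for the tert-butyl member, 28.7 kcal/mol.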